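`C[C:3](=[O:1])/[CH:7]=[CH:6]/Cl.C[C:8](C)=[CH:9]c1ccco1`

Let us start with what stands on the board. A chlorine sits on C6, C6 is doubly bonded to C7, and C7 is attached to the carbonyl carbon C3, which holds O1 and a methyl group. In the other partner, two methyl groups sit on C8, a furyl group sits on C9, and C8 and C9 share a double bond. With every reacting atom labelled, the step we are drawing is `C[C:3](=[O:1])/[CH:7]=[CH:6]/Cl.C[C:8](C)=[CH:9]c1ccco1>>C[C:3]1=[CH:7][C@H:6](Cl)[C:8](C)(C)[C@H:9](c2ccco2)[O:1]1`.

As drawn, from left to right, this step is a hetero-Diels-Alder reaction of a heterodiene with an alkene.

We can read the changes off the drawing. C6-C8 forms and O1-C9 forms, and a six-membered ring closes. C7-C3 rises to a double bond, C6-C7 drops to a single bond, C3-O1 drops to a single bond and C8-C9 drops to a single bond. At the saddle point the reacting atoms form a ring of six atoms, and its shape is endo.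

How high should the climb be, judging from the structures alone? The forecaster reasoned that the carbonyl group should make C6 the electrophilic end and that the furyl group should make C8 the nucleophilic end. The forecaster thought that the two methyl groups on C8 should work against bond formation there. The forecaster judged the barrier from these two opposing effects. For the overall energy, the forecaster reasoned that forming the two new sigma bonds should release energy. It expected lost conjugation in both partners to trim that gain, along with a quaternary carbon beside the chlorinated carbon.

Now we turn to the calculation. Energies are given in electronic energy at ωB97M-V/def2-TZVP//B3LYP-D3(BJ)/def2-SVP in the gas phase and a barrier is counted from the separated molecules, unless something else is named. The saddle point stands at a barrier of 27.1 kcal/mol at ωB97M-V/def2-TZVP//B3LYP-D3(BJ)/def2-SVP in the gas phase, in electronic energy, above the separated molecules. The blind forecast of 22.0 kcal/mol for the barrier in electronic energy above the separated molecules at ωB97M-V/def2-TZVP//B3LYP-D3(BJ)/def2-SVP in the gas phase came out 5.1 kcal/mol too low.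

Let us walk along the kinds of energy from that bare electronic value. The next entry on our board is a barrier of 28.6 kcal/mol at ωB97M-V/def2-TZVP//B3LYP-D3(BJ)/def2-SVP in the gas phase, in electronic energy with zero-point energy, above the separated molecules. Beside it we write a barrier of 27.7 kcal/mol at ωB97M-V/def2-TZVP//B3LYP-D3(BJ)/def2-SVP in the gas phase, in enthalpy, above the separated molecules. Then comes a barrier of 43.1 kcal/mol at ωB97M-V/def2-TZVP//B3LYP-D3(BJ)/def2-SVP in the gas phase, in free energy (harmonic, 1 atm), above the separated molecules.

The treatment of low modes after Grimme gives each vibration an entropy between that of a harmonic oscillator and that of a free rotor, closer to the rotor the softer the vibration, and it leaves zero-point energy and enthalpy harmonic. With that treatment we write a barrier of 43.7 kcal/mol at ωB97M-V/def2-TZVP//B3LYP-D3(BJ)/def2-SVP in the gas phase, in free energy (low modes after Grimme, 1 atm), above the separated molecules. The standard state comes next, with a barrier of 41.2 kcal/mol at ωB97M-V/def2-TZVP//B3LYP-D3(BJ)/def2-SVP in the gas phase, in free energy (harmonic, 1 M), above the separated molecules. Its counterpart with the treated low modes is a barrier of 41.8 kcal/mol at ωB97M-V/def2-TZVP//B3LYP-D3(BJ)/def2-SVP in the gas phase, in free energy (low modes after Grimme, 1 M), above the separated molecules.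

Now we hold the structures still and change the method. Keeping the structures of the saddle point and of the minima on both sides as B3LYP-D3(BJ)/def2-SVP gave them, the barrier in electronic energy above the separated molecules in the gas phase is 19.2 kcal/mol at B3LYP-D3(BJ)/def2-SVP, 27.7 kcal/mol at M06-2X/def2-TZVP, 22.2 kcal/mol at PBE0-D3(BJ)/def2-TZVP, 26.2 kcal/mol at ωB97X-D/6-311+G(d,p) and 27.1 kcal/mol at ωB97M-V/def2-TZVP. Taking the method of the geometries as our reference, from B3LYP-D3(BJ)/def2-SVP to M06-2X/def2-TZVP//B3LYP-D3(BJ)/def2-SVP the barrier, counted from the separated molecules, rises by 8.5 kcal/mol; both barriers are in electronic energy in the gas phase. In the same comparison, from B3LYP-D3(BJ)/def2-SVP to PBE0-D3(BJ)/def2-TZVP//B3LYP-D3(BJ)/def2-SVP the barrier, counted from the separated molecules, rises by 3.0 kcal/mol; both barriers are in electronic energy in the gas phase. Likewise, from B3LYP-D3(BJ)/def2-SVP to ωB97X-D/6-311+G(d,p)//B3LYP-D3(BJ)/def2-SVP the barrier, counted from the separated molecules, rises by 7.0 kcal/mol; both barriers are in electronic energy in the gas phase.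

That leaves the question of where the step leads. The path ends with a reaction energy of -20.5 kcal/mol at ωB97M-V/def2-TZVP//B3LYP-D3(BJ)/def2-SVP in the gas phase, in electronic energy, between the minima at the two ends of the path. We also note a reaction energy of -14.3 kcal/mol at B3LYP-D3(BJ)/def2-SVP in the gas phase, in electronic energy, between the minima at the two ends of the path. The board also carries a reaction energy of -28.3 kcal/mol at ωB97M-V/def2-TZVP//B3LYP-D3(BJ)/def2-SVP in the gas phase, in electronic energy, between the separate, relaxed molecules of the two sides. The blind forecast of -19.0 kcal/mol for the reaction energy in electronic energy between the separate, relaxed molecules of the two sides at ωB97M-V/def2-TZVP//B3LYP-D3(BJ)/def2-SVP in the gas phase came out 9.3 kcal/mol too high.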